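In `C[CH:4]=[N+:6]=[N-:3]` the carbon C4 carries a methyl group and a hydrogen and is joined to the central nitrogen N6, which is drawn with a positive formal charge; the terminal nitrogen N3 is drawn with the negative one. In `CN(C)[CH:2]=[CH2:1]` the carbon C2 carries the dimethylamino group, while C1 is an unsubstituted methylene end. The product `CN(C)[C@@H:2]1[N:3]=[N:6][C@@H:4](C)[CH2:1]1` is a ring of five atoms as drawn, in which the methyl-bearing carbon and the amino-bearing carbon are both joined to the methylene carbon. Two bonds form: C4-C1 closes between the two carbon ends, and N3-C2 closes between the terminal nitrogen and the amino-bearing carbon. In the drawn structures C4-N6 drops to a single bond and C1-C2 drops to a single bond, and the double bond of the product lies between the two nitrogen atoms. At the saddle point the reacting atoms form a ring of five atoms.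

The saddle point and the minima on both sides were optimised at B3LYP-D3(BJ)/def2-SVP in the gas phase, and every other level enters as a single point on those geometries. How high is the barrier at the geometry's own level? What does each of the two other levels give for the same step, and by how much does each number differ from that of the optimisation? On the convention for the energies, what follows is electronic energy at B3LYP-D3(BJ)/def2-SVP in the gas phase wherever nothing else is named, with each barrier counted from the separated molecules.

For the addition of the two molecules, the barrier in electronic energy above the separated molecules in the gas phase, always with the saddle point and the minima on both sides as optimised at B3LYP-D3(BJ)/def2-SVP, comes to 13.5 kcal/mol at B3LYP-D3(BJ)/def2-SVP, 17.8 kcal/mol at ωB97M-V/def2-TZVP and 19.2 kcal/mol at ωB97X-D/def2-TZVP.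

The energy of the ring closure is the next quantity. The geometry's own level yields a reaction energy of -30.8 kcal/mol in electronic energy between the separate, relaxed molecules of the two sides at B3LYP-D3(BJ)/def2-SVP in the gas phase. The single point with the first of the other levels returns a reaction energy of -38.1 kcal/mol in electronic energy between the separate, relaxed molecules of the two sides at ωB97M-V/def2-TZVP//B3LYP-D3(BJ)/def2-SVP in the gas phase. With the second, the calculation finds a reaction energy of -34.9 kcal/mol in electronic energy between the separate, relaxed molecules of the two sides at ωB97X-D/def2-TZVP//B3LYP-D3(BJ)/def2-SVP in the gas phase.

There remain the shifts of the barrier, taken in the same order of levels. For the first, set against B3LYP-D3(BJ)/def2-SVP, ωB97M-V/def2-TZVP//B3LYP-D3(BJ)/def2-SVP raises the barrier, counted from the separated molecules, by 4.3 kcal/mol, both in electronic energy in the gas phase. For the second, set against B3LYP-D3(BJ)/def2-SVP, ωB97X-D/def2-TZVP//B3LYP-D3(BJ)/def2-SVP raises the barrier, counted from the separated molecules, by 5.7 kcal/mol, both in electronic energy in the gas phase.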